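Take the step `Cc1ccc(/[CH:5]=[S+:4]/[O-:3])cc1.FC(F)(F)[C:7]#[CH:1]>>Cc1ccc([C@H:5]2[S:4][O:3][CH:1]=[C:7]2C(F)(F)F)cc1` and look first at which groups sit on the reacting atoms. C5 carries a hydrogen and the methyl-bearing benzene ring. It is doubly bonded to S4, which bears the formal positive charge and is joined to O3, which bears the formal negative charge. On the alkyne, C7 carries the trifluoromethyl group and C1 carries a hydrogen. What must change? Two bonds form, C5-C7 and O3-C1, while C5-S4 drops to a single bond and C1-C7 drops from a triple to a double bond. The product holds a five-membered ring of C5, S4, O3, C1 and C7.

The step drawn here, read from left to right, is a 1,3-dipolar cycloaddition of a sulfine (a thiocarbonyl oxide) to an alkyne.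

What would you expect from the structures alone? The forecaster reasoned that an alkyne would be a poorer partner than an alkene. It also expected C5 to pay for bending toward tetrahedral geometry and for its aryl group rotating out of conjugation. The forecaster judged the sulfine to be only a moderately reactive dipole. For the whole step, the forecaster reasoned that trading two pi bonds for two sigma bonds would release a lot of energy. It expected the weak sulfur-oxygen single bond, the new ring and the lost conjugation of the aryl group to temper that gain.

One convention comes before any number: barriers are counted from the separated molecules; unless something else is named they are given in electronic energy, in the gas phase, at ωB97M-V/def2-TZVP//B3LYP-D3(BJ)/def2-SVP. How high, then, is the climb? The calculation gives a 14.3 kcal/mol barrier in electronic energy above the separated molecules at ωB97M-V/def2-TZVP//B3LYP-D3(BJ)/def2-SVP in the gas phase. The blind forecast of 18.0 kcal/mol for the barrier in electronic energy above the separated molecules at ωB97M-V/def2-TZVP//B3LYP-D3(BJ)/def2-SVP in the gas phase was 3.7 kcal/mol too high.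

You can quote this one saddle point in several kinds of energy. Next comes a 15.3 kcal/mol barrier in electronic energy with zero-point energy above the separated molecules at ωB97M-V/def2-TZVP//B3LYP-D3(BJ)/def2-SVP in the gas phase. The enthalpy of activation is the heat content of the saddle point minus that of the reactants, with zero-point and thermal motion included. For that quantity you have a 14.9 kcal/mol barrier in enthalpy above the separated molecules at ωB97M-V/def2-TZVP//B3LYP-D3(BJ)/def2-SVP in the gas phase. What about free energy? Here you meet a 27.9 kcal/mol barrier in free energy (harmonic, 1 atm) above the separated molecules at ωB97M-V/def2-TZVP//B3LYP-D3(BJ)/def2-SVP in the gas phase. A separate treatment of the low modes yields a 28.8 kcal/mol barrier in free energy (low modes after Grimme, 1 atm) above the separated molecules at ωB97M-V/def2-TZVP//B3LYP-D3(BJ)/def2-SVP in the gas phase. Now change the standard state, and you reach a 26.0 kcal/mol barrier in free energy (harmonic, 1 M) above the separated molecules at ωB97M-V/def2-TZVP//B3LYP-D3(BJ)/def2-SVP in the gas phase and a 26.9 kcal/mol barrier in free energy (low modes after Grimme, 1 M) above the separated molecules at ωB97M-V/def2-TZVP//B3LYP-D3(BJ)/def2-SVP in the gas phase.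

So far every count has started at the separated molecules. Where else could it start? The two partners also form a complex, and from there the calculation shows a 20.1 kcal/mol barrier in electronic energy above the complex of the two partners at ωB97M-V/def2-TZVP//B3LYP-D3(BJ)/def2-SVP in the gas phase. The same starting point carries a 23.5 kcal/mol barrier in free energy (harmonic, 1 atm) above the complex of the two partners at ωB97M-V/def2-TZVP//B3LYP-D3(BJ)/def2-SVP in the gas phase.

Where does the step lead? The path ends with a -53.3 kcal/mol reaction energy in electronic energy between the minima at the two ends of the path at ωB97M-V/def2-TZVP//B3LYP-D3(BJ)/def2-SVP in the gas phase. You also find a -60.9 kcal/mol reaction energy in electronic energy between the minima at the two ends of the path at B3LYP-D3(BJ)/def2-SVP in the gas phase. The two sides show a -59.1 kcal/mol reaction energy in electronic energy between the separate, relaxed molecules of the two sides at ωB97M-V/def2-TZVP//B3LYP-D3(BJ)/def2-SVP in the gas phase. On the energy of the whole step, the blind forecast of -32.0 kcal/mol for the reaction energy in electronic energy between the separate, relaxed molecules of the two sides at ωB97M-V/def2-TZVP//B3LYP-D3(BJ)/def2-SVP in the gas phase was 27.1 kcal/mol too high.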